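`CS(=O)(=O)[C:9]([CH:3]=[CH2:1])=[CH2:5].O=C[C:6](Cl)=[CH2:8]`

A student asks: when the group on C9 of the diene is changed, what else changes along with the barrier?

Let us begin at that one position. C9 is the carbon that varies, and nine groups are tried on it: methylsulfonyl, chloro, methyl, fluoro, methoxy, ethyl, bromo, cyclopropyl and acetoxy. The rest of the diene stays the same from member to member, and the partner is always `[CH2:8]=[C:6](Cl)C=O`, which carries a chlorine atom and the aldehyde group on C6. Here is the reaction for the methylsulfonyl member, with labels on the reacting atoms: `CS(=O)(=O)[C:9]([CH:3]=[CH2:1])=[CH2:5].O=C[C:6](Cl)=[CH2:8]>>CS(=O)(=O)[C:9]1=[CH:3][CH2:1][CH2:8][C@:6](Cl)(C=O)[CH2:5]1`.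

What do all nine share? Draw the diene first. It has the double bonds C1-C3 and C9-C5, joined through the single bond C3-C9. The partner brings the double bond C8-C6. Two new bonds form, C1-C8 and C5-C6, and no bond breaks outright. C3-C9 rises to a double bond. C1-C3 drops to a single bond, C9-C5 drops to a single bond, and C8-C6 drops to a single bond. In every member the reacting atoms form a ring of six atoms at the transition state. Now walk round the drawn product: C1, C3, C9, C5, C6, C8, and back to C1. That is a six-membered ring, and its one ring double bond lies between C9 and C3.

Where does the varied group sit relative to all this? C9 is an inner carbon of the diene, bonded to C3 and to C5. C5 is a methylene end of the diene, and it takes the new bond to C6, the carbon with the chlorine atom and the aldehyde group. C1 is the other end of the diene, and it takes the new bond to C8, the methylene end of the partner. So the varied group stands on an atom that receives neither new bond. It is one bond away from C5 and two bonds away from C1, and in the product it stays on the ring double bond.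

The nine members fall into four sets by the atom bound to C9. Carbon is bound there in the methyl, ethyl and cyclopropyl members, as in `C=CC(=C)C1CC1`. Oxygen is bound there in the methoxy and acetoxy members, as in `C=CC(=C)OC(C)=O`. A halogen is bound there in the fluoro, chloro and bromo members, as in `C=CC(=C)Br`. Sulfur is bound there in the methylsulfonyl member alone, `C=CC(=C)S(C)(=O)=O`.

Two questions are now open. How high is the barrier for each group? And which feature of the transition state changes from member to member along with it?

Start with the climb. Energies are given in electronic energy at ωB97M-V/def2-TZVP//B3LYP-D3(BJ)/def2-SVP in the gas phase, unless something else is named, and a barrier is counted from the separated molecules. The members are compared by their exo transition states, and the endo ones are left out. Put the sulfur-bound group beside one of the halogens: the barrier in electronic energy above the separated molecules at ωB97M-V/def2-TZVP//B3LYP-D3(BJ)/def2-SVP in the gas phase for the methylsulfonyl member, 14.5 kcal/mol, is lower than that for the chloro member, 17.3 kcal/mol. Now take a carbon-bound group and another halogen: the barrier in electronic energy above the separated molecules at ωB97M-V/def2-TZVP//B3LYP-D3(BJ)/def2-SVP in the gas phase for the methyl member, 16.8 kcal/mol, is lower than that for the fluoro member, 18.0 kcal/mol. The ethyl and methoxy groups make the next pair: the barrier in electronic energy above the separated molecules at ωB97M-V/def2-TZVP//B3LYP-D3(BJ)/def2-SVP in the gas phase for the ethyl member, 16.0 kcal/mol, is lower than that for the methoxy member, 17.8 kcal/mol. The cyclopropyl and acetoxy groups make another: the barrier in electronic energy above the separated molecules at ωB97M-V/def2-TZVP//B3LYP-D3(BJ)/def2-SVP in the gas phase for the cyclopropyl member, 15.8 kcal/mol, and that for the acetoxy member, 16.6 kcal/mol, are about the same. That leaves the bromo group, with a barrier for the bromo member of 17.2 kcal/mol in electronic energy above the separated molecules at ωB97M-V/def2-TZVP//B3LYP-D3(BJ)/def2-SVP in the gas phase. Across the nine there is a range of 3.5 kcal/mol between the lowest and the highest value of the barrier in electronic energy above the separated molecules at ωB97M-V/def2-TZVP//B3LYP-D3(BJ)/def2-SVP in the gas phase in the series.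

Next, the transition states themselves. By bond order is meant the Wiberg bond order in the IAO basis, by charge the IAO charge, at B3LYP-D3(BJ)/def2-SVP. Where on the path do they stand? The transition state is early in all nine members. Two new bonds are forming there, and each deserves its own look. Which of the two has come further? C1-C8 is further along than C5-C6 at the transition state of the methylsulfonyl member. Turning to the fluoro group, at the transition state of the fluoro member, C1-C8 is further along than C5-C6.

Take C1-C8 set by set. The carbon-bound groups give a C1-C8 distance of 2.01 Å at the transition state of the methyl member, a C1-C8 distance of 2.02 Å at the transition state of the ethyl member and a C1-C8 distance of 2.04 Å at the transition state of the cyclopropyl member. The oxygen-bound groups give a C1-C8 distance of 1.98 Å at the transition state of the methoxy member and a C1-C8 distance of 2.01 Å at the transition state of the acetoxy member. The halogens give a C1-C8 distance of 1.99 Å at the transition state of the fluoro member, a C1-C8 distance of 2.02 Å at the transition state of the chloro member and a C1-C8 distance of 2.02 Å at the transition state of the bromo member. The sulfur-bound group gives a C1-C8 distance of 2.07 Å at the transition state of the methylsulfonyl member. Does the C1-C8 distance at the transition state go along with the barrier?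

Among the nine members, in every pair that differs in both, the lower barrier in electronic energy above the separated molecules at ωB97M-V/def2-TZVP//B3LYP-D3(BJ)/def2-SVP in the gas phase goes with the longer C1-C8 distance at the transition state; in nine further pairs the barrier differs though that distance does not.

Now the other new bond, the one joining C5 to C6. In rising order of the length of C5-C6 at the transition state: the methylsulfonyl member, 2.55 Å; the acetoxy member, 2.61 Å, and the ethyl member, 2.61 Å, and the bromo member, 2.62 Å, and the chloro member, 2.62 Å, and the cyclopropyl member, 2.62 Å, and the methoxy member, 2.63 Å, and the methyl member, 2.63 Å, about the same; the fluoro member, 2.67 Å. Does the C5-C6 distance at the transition state go along with the barrier as well?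

Among the nine members, in every pair that differs in both, the lower barrier in electronic energy above the separated molecules at ωB97M-V/def2-TZVP//B3LYP-D3(BJ)/def2-SVP in the gas phase goes with the shorter C5-C6 distance at the transition state; in seven further pairs the barrier differs though that distance does not.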